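How far does the barrier of this one step differ from one level of theory to the next?

Let us start with the structures as drawn: `C[C:3](C)=[CH:9]F.C[C:6](=[O:4])[O:8][OH:2]>>C[C:3]1(C)[C@H:9](F)[O:2]1.C[C:6]([OH:4])=[O:8]`. In the alkene `C[C:3](C)=[CH:9]F`, C3 carries two methyl groups, C9 carries a fluorine and a hydrogen, and a double bond joins the two carbons. In the peracid `C[C:6](=[O:4])[O:8][OH:2]`, O2 carries H2 and is joined to O8. O8 sits on C6, and C6 also bears a methyl group and a double bond to O4.

The step drawn here, read from left to right, is an epoxidation of an alkene by a peracid (the Prilezhaev reaction).

Now read across the arrow. C3-O2 and C9-O2 form, and O2-O8 and O2-H2 break. H2-O4 forms. C3-C9 drops to a single bond, C6-O4 drops to a single bond, and O8-C6 rises to a double bond. The products are the three-membered ring `CC1(C)O[C@H]1F` and the acid `CC(=O)O`.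

The saddle point and the minima on both sides were optimised at B3LYP-D3(BJ)/def2-SVP, and every other level here is a single point on those geometries. That leaves three questions for you to keep in mind. How high is the barrier at the level of the geometry? What does each other level give for it? And how far does each one stand from the first?

Unless something else is named, barriers are counted from the separated molecules and given in electronic energy, in the gas phase, at B3LYP-D3(BJ)/def2-SVP. The optimised saddle point carries a barrier of 10.4 kcal/mol above the separated molecules, in electronic energy at B3LYP-D3(BJ)/def2-SVP in the gas phase.

The first single point yields a barrier of 14.8 kcal/mol above the separated molecules, in electronic energy at B3LYP/def2-SVP//B3LYP-D3(BJ)/def2-SVP in the gas phase. The second comes with a barrier of 12.7 kcal/mol above the separated molecules, in electronic energy at B3LYP-D3(BJ)/def2-TZVP//B3LYP-D3(BJ)/def2-SVP in the gas phase. The third brings a barrier of 22.4 kcal/mol above the separated molecules, in electronic energy at ωB97M-V/def2-TZVP//B3LYP-D3(BJ)/def2-SVP in the gas phase.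

Now the reaction energies, taken in the same order. The optimised minima carry a -55.3 kcal/mol reaction energy between the separate, relaxed molecules of the two sides, in electronic energy at B3LYP-D3(BJ)/def2-SVP in the gas phase. The first single point yields a -55.3 kcal/mol reaction energy between the separate, relaxed molecules of the two sides, in electronic energy at B3LYP/def2-SVP//B3LYP-D3(BJ)/def2-SVP in the gas phase. The second comes with a -52.2 kcal/mol reaction energy between the separate, relaxed molecules of the two sides, in electronic energy at B3LYP-D3(BJ)/def2-TZVP//B3LYP-D3(BJ)/def2-SVP in the gas phase. The third brings a -57.3 kcal/mol reaction energy between the separate, relaxed molecules of the two sides, in electronic energy at ωB97M-V/def2-TZVP//B3LYP-D3(BJ)/def2-SVP in the gas phase.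

So we come back to your question, and we set each barrier beside that of the geometry's own level. Start with the dispersion term: at B3LYP-D3(BJ)/def2-SVP, in electronic energy, the D3(BJ) dispersion term lowers the barrier, counted from the separated molecules, by 4.4 kcal/mol. Next in line, from B3LYP-D3(BJ)/def2-SVP to B3LYP-D3(BJ)/def2-TZVP//B3LYP-D3(BJ)/def2-SVP the barrier, counted from the separated molecules, rises by 2.3 kcal/mol; both barriers are in electronic energy in the gas phase. Finally, from B3LYP-D3(BJ)/def2-SVP to ωB97M-V/def2-TZVP//B3LYP-D3(BJ)/def2-SVP the barrier, counted from the separated molecules, rises by 12.0 kcal/mol; both barriers are in electronic energy in the gas phase.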